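`C[S@@:3](=[O:8])[C:2]1(Cc2ccccc2)CC[CH2:9]1`

The bonds H9-O8, H9-C9 and C2-S3 are the ones to be made or broken in `C[S@@:3](=[O:8])[C:2]1(Cc2ccccc2)CC[CH2:9]1>>C[S:3][OH:8].c1ccc(C[C:2]2=[CH:9]CC2)cc1`.

The step drawn here, read from left to right, is a sulfoxide syn elimination.

What does the reactant hold at the reacting atoms? S3 is a stereocentre as drawn. It carries a methyl group and a double bond to O8, and its third bond runs to C2, a carbon of a four-membered ring. Besides S3 and its two ring neighbours, C2 bears a benzyl group.

Where does the hydrogen come from? One ring neighbour of C2 is C9, a methylene carbon, and H9 is one of its two hydrogens. H9 and O8 therefore stand on neighbouring branches of the C2 centre: H9 on C9, O8 on S3.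

What does the step make? Two molecules. H9-C9 breaks and H9-O8 forms, and O8 is now a hydroxyl oxygen, drawn with a single bond to S3, which keeps its methyl group. C2-S3 breaks, and C9-C2 rises to a double bond in the four-membered ring, where C2 bears the benzyl group and C9 one hydrogen.

Barriers from the reactant at its lowest located minimum, in electronic energy, in the gas phase, on geometries optimised at B3LYP-D3(BJ)/def2-SVP.

At B3LYP-D3(BJ)/def2-SVP this step's barrier is 26.9 kcal/mol, at B3LYP-D3(BJ)/def2-TZVP 33.6 kcal/mol: a move by +6.7 kcal/mol.

In its class the 121 steps computed alike have a median move of +6.1 kcal/mol; the middle eight tenths reach from +5.0 kcal/mol to +7.2 kcal/mol: this step lies inside that span.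

On a next step computed alike the B3LYP-D3(BJ)/def2-SVP barrier and the class's median together estimate the barrier that B3LYP-D3(BJ)/def2-TZVP would give, allowance 1.1 kcal/mol: among the steps counted the allowance covered eight of ten or more.

This step's own barriers, 26.9 kcal/mol at B3LYP-D3(BJ)/def2-SVP and 33.6 kcal/mol at B3LYP-D3(BJ)/def2-TZVP, differ by 6.7 kcal/mol; the sum with the median, 33.0 kcal/mol, is 0.6 kcal/mol off, within the allowance.

The 121 steps counted include this step.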